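The question: in the step `C[C:1](=[CH2:6])[N-:4][N+:2]#[C:3]c1ccncc1>>C[C:1]1=[N:4][N:2]=[C:3](c2ccncc2)[CH2:6]1`, which bonds change, where does the transition state lie on the path, and how high is the barrier?

C3-C6 has to form; the drawing shows no other new bond and no bond that breaks. As drawn, from left to right, this step is a 1,5-electrocyclisation of an N-vinyl nitrile imine. In the reactant, C6, C1, N4, N2 and C3 make an open chain, and the new bond joins its two ends, so a ring closes. The product is a neutral five-membered ring with two adjacent nitrogens.

The remaining changes can be read from the two drawings. C1-C6 drops to a single bond, N4-C1 rises to a double bond, and C3-N2 drops to a double bond. N4-N2 is drawn single on both sides. The formal minus charge on N4 and the formal plus charge on N2 are both gone in the product.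

Next, the groups on the reacting atoms. C1 carries a methyl group, C6 is a methylene end, and C3 carries a pyridine ring.

How close have the two chain ends come at the saddle point, and how far has each bond moved? Has charge shifted between C3 and C6 by then?

The optimised structure, with a single imaginary frequency of 430i cm-1, has C3-C6 at 2.41 Å at the transition state. Set against this stands C3-C6 at 1.50 Å at the product end of the path. By bond order is meant the Wiberg bond order in the IAO basis, by charge the IAO charge, at B3LYP-D3(BJ)/def2-SVP. C3-C6 has made 27% of its change in bond order at the transition state, and this is an early transition state. The bonds at C3 show C3-C6 with a bond order of 0.32 at the transition state and C3-N2 with a bond order of 1.99. The rest of the chain shows N4-C1 with a bond order of 1.29, C1-C6 with a bond order of 1.54 and N4-N2 with a bond order of 1.37. The path runs in one stage.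

For the charge at the methylene end, the calculation places -0.38 e on C6 at the reactant end of the path and -0.38 e on C6 at the transition state. At the other end of the new bond stand 0.05 e on C3 at the reactant end of the path and 0.05 e on C3 at the transition state.

What does it cost to reach this point, and where does the step end? Unless something else is named, an energy here is an electronic energy at M06-2X/def2-TZVP on geometries from B3LYP-D3(BJ)/def2-SVP in the gas phase and a barrier is counted from the minimum at the reactant end of the path. Closing the ring requires an 18.9 kcal/mol barrier above the minimum at the reactant end of the path, in electronic energy at M06-2X/def2-TZVP//B3LYP-D3(BJ)/def2-SVP in the gas phase. Does a continuum medium alter the climb? Going from the gas phase to the SMD (solvation model based on density) continuum model of acetonitrile at B3LYP-D3(BJ)/def2-SVP, in electronic energy, moves the barrier, counted from the reactant at its lowest located minimum, by 0.3 kcal/mol: the two values count as about the same. For the whole step, the calculation arrives at a -45.7 kcal/mol reaction energy between the minima at the two ends of the path, in electronic energy at M06-2X/def2-TZVP//B3LYP-D3(BJ)/def2-SVP in the gas phase.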